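Reading `Fc1cc(F)cc([C:3]2=[CH:5][CH:7]=[CH:2][C@@H:8]2[SiH3:1])c1>>Fc1cc(F)cc([C@@:3]2([SiH3:1])[CH:5]=[CH:7][CH:2]=[CH:8]2)c1` for the bonds to make and break: Si1-C3 forms and Si1-C8 breaks. As drawn, from left to right, this step is a [1,5]-sigmatropic shift of a silyl group around a cyclopentadiene ring.

Reactant, for my later self. It is a five-membered carbon ring: C3, C5, C7, C2 and C8 in that order, with C8 closing back onto C3. Two ring double bonds are drawn, C3-C5 and C7-C2, and the link between them, C5-C7, is drawn single. C8 is the one saturated ring carbon. It carries a hydrogen and the silyl group, which is Si1 with its three hydrogens, and it is a stereocentre as drawn. Its ring neighbours are C3 on one side and C2 on the other. C3 carries the aryl group, a phenyl ring with two fluorine atoms, both meta to the carbon joined to C3. C5, C7 and C2 carry one hydrogen each.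

Silicon has to pass from C8 to the adjacent carbon C3, the one holding the aryl group. Four ring bonds change order: C8-C2 rises to a double bond, C5-C7 rises to a double bond, C3-C5 drops to a single bond and C7-C2 drops to a single bond.

New in the product `Fc1cc(F)cc([C:3]2([SiH3:1])[CH:5]=[CH:7][CH:2]=[CH:8]2)c1`: C3 is now the saturated ring carbon and bears both the silyl group and the aryl group, while C8 keeps its one hydrogen and has become a doubly bonded ring carbon. Reactant and product are isomers, and every hydrogen and both fluorine atoms stay on the atoms that held them.

Electronic energies in the gas phase, barriers from the reactant at its lowest located minimum; both levels on geometries from B3LYP-D3(BJ)/def2-SVP. From M06-2X/def2-TZVP to ωB97M-V/def2-TZVP this step's barrier goes from 14.1 kcal/mol to 14.6 kcal/mol: by +0.5 kcal/mol. That move has a median of +1.0 kcal/mol in its class (212 steps computed alike) and runs from +0.7 kcal/mol to +1.1 kcal/mol in eight of ten: this step lies under the lower end of that span. The barrier at M06-2X/def2-TZVP with the class's median added came within 0.3 kcal/mol of the barrier at ωB97M-V/def2-TZVP in eight of ten or more of these steps: allow for as much on a next step of the class. Tried on this step: 15.1 kcal/mol expected, 14.6 kcal/mol found at ωB97M-V/def2-TZVP: off by 0.5 kcal/mol, outside the allowance.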